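`CO[C:2]([CH:5]=[CH2:6])=[CH2:1].O=C1C=CC(=O)[CH:9]=[C:4]1F`

The bonds to make are C6-C4 and C1-C9, and this is the step as drawn: `CO[C:2]([CH:5]=[CH2:6])=[CH2:1].O=C1C=CC(=O)[CH:9]=[C:4]1F>>CO[C:2]1=[CH:5][CH2:6][C@:4]2(F)C(=O)C=CC(=O)[C@@H:9]2[CH2:1]1`. The step drawn here, read from left to right, is a Diels-Alder reaction. Nothing has to be broken outright, yet the double bonds change places. C2-C1 drops to a single bond, C6-C5 drops to a single bond and C4-C9 drops to a single bond, while C5-C2 rises to a double bond. The methoxy group stays on C2 and the fluorine stays on C4. The six-membered ring that holds C4 and C9 keeps both its carbonyl groups and its other double bond, and a second six-membered ring closes through C1, C2, C5, C6, C4 and C9.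

The saddle point and the minima on both sides were optimised at B3LYP-D3(BJ)/def2-SVP in the gas phase. At the saddle point the reacting atoms form a ring of six atoms, and the arrangement is exo. Every other level here is a single point on those same structures. Two questions are open for anyone about to quote a figure from a paper: how high is the barrier, and how far does the number differ from level to level?

What follows is electronic energy at B3LYP-D3(BJ)/def2-SVP in the gas phase wherever nothing else is named, with each barrier counted from the separated molecules. The geometry's own level has a barrier of 12.1 kcal/mol at B3LYP-D3(BJ)/def2-SVP in the gas phase, in electronic energy, above the separated molecules. For the step as a whole it has a reaction energy of -44.6 kcal/mol at B3LYP-D3(BJ)/def2-SVP in the gas phase, in electronic energy, between the separate, relaxed molecules of the two sides.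

The next single point keeps the basis set and leaves out the dispersion term. Here the calculation comes to a barrier of 23.2 kcal/mol at B3LYP/def2-SVP//B3LYP-D3(BJ)/def2-SVP in the gas phase, in electronic energy, above the separated molecules. The two sides of the step stand apart by a reaction energy of -35.2 kcal/mol at B3LYP/def2-SVP//B3LYP-D3(BJ)/def2-SVP in the gas phase, in electronic energy, between the separate, relaxed molecules of the two sides. At B3LYP-D3(BJ)/def2-SVP, in electronic energy, the D3(BJ) dispersion term lowers the barrier, counted from the separated molecules, by 11.1 kcal/mol.

Another basis set is the next thing to change. This single point has a barrier of 22.6 kcal/mol at B3LYP/6-31G(d)//B3LYP-D3(BJ)/def2-SVP in the gas phase, in electronic energy, above the separated molecules. Beside it stands a reaction energy of -34.4 kcal/mol at B3LYP/6-31G(d)//B3LYP-D3(BJ)/def2-SVP in the gas phase, in electronic energy, between the separate, relaxed molecules of the two sides. In electronic energy in the gas phase, the change from B3LYP-D3(BJ)/def2-SVP to B3LYP/6-31G(d)//B3LYP-D3(BJ)/def2-SVP raises the barrier, counted from the separated molecules, by 10.5 kcal/mol.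

Three further levels remain, each with a different functional. The first of them uses the basis set of the geometry's level and comes to a barrier of 10.7 kcal/mol at PBE0-D3(BJ)/def2-SVP//B3LYP-D3(BJ)/def2-SVP in the gas phase, in electronic energy, above the separated molecules. For the whole step it has a reaction energy of -54.7 kcal/mol at PBE0-D3(BJ)/def2-SVP//B3LYP-D3(BJ)/def2-SVP in the gas phase, in electronic energy, between the separate, relaxed molecules of the two sides. In electronic energy in the gas phase, the change from B3LYP-D3(BJ)/def2-SVP to PBE0-D3(BJ)/def2-SVP//B3LYP-D3(BJ)/def2-SVP lowers the barrier, counted from the separated molecules, by 1.4 kcal/mol.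

The second also stays on that basis set, with a barrier of 17.0 kcal/mol at ωB97X-D/def2-SVP//B3LYP-D3(BJ)/def2-SVP in the gas phase, in electronic energy, above the separated molecules. Its figure for the whole step is a reaction energy of -53.1 kcal/mol at ωB97X-D/def2-SVP//B3LYP-D3(BJ)/def2-SVP in the gas phase, in electronic energy, between the separate, relaxed molecules of the two sides. In electronic energy in the gas phase, the change from B3LYP-D3(BJ)/def2-SVP to ωB97X-D/def2-SVP//B3LYP-D3(BJ)/def2-SVP raises the barrier, counted from the separated molecules, by 4.9 kcal/mol.

The third brings another basis set as well, and the calculation has a barrier of 19.5 kcal/mol at ωB97M-V/def2-TZVP//B3LYP-D3(BJ)/def2-SVP in the gas phase, in electronic energy, above the separated molecules. The step as a whole comes to a reaction energy of -46.6 kcal/mol at ωB97M-V/def2-TZVP//B3LYP-D3(BJ)/def2-SVP in the gas phase, in electronic energy, between the separate, relaxed molecules of the two sides. In electronic energy in the gas phase, the change from B3LYP-D3(BJ)/def2-SVP to ωB97M-V/def2-TZVP//B3LYP-D3(BJ)/def2-SVP raises the barrier, counted from the separated molecules, by 7.4 kcal/mol.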